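Let us put the step on the board and read it slowly from left to right: `C1CC1[N+:8](=[CH2:1])[O-:6].N#C/[CH:9]=[CH:2]\C#N>>N#C[C@@H:9]1[CH2:1][N:8](C2CC2)[O:6][C@@H:2]1C#N`. The forecaster thought at once of the bare methylene end at C1 and judged the nitrone a dipole ready to give electrons.

As drawn, from left to right, this step is a 1,3-dipolar cycloaddition of a nitrone to an alkene. Partner A is `[CH2:1]=[N+:8]([O-:6])C1CC1`, which bears C1, O6 and N8, and partner B is `N#C/[CH:9]=[CH:2]\C#N`, which bears C2 and C9.

Let us read what stands in the drawing before we go on. C1 carries two hydrogens and a double bond to N8. N8 carries the cyclopropyl group, the oxygen O6 with its negative formal charge, and a positive formal charge of its own. C2 and C9 are joined by a double bond, and each of them carries one cyano group and one hydrogen. On the right of the arrow we find C1-C9 and O6-C2 as new bonds. C1-N8 drops to a single bond. C9-C2 drops to a single bond as well. The product carries a five-membered ring, with the cyclopropyl group still on N8 and a cyano group still on each of C2 and C9.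

The forecaster reasoned that the two cyano groups would pull down the acceptor orbital of the alkene. That alkene should be an excellent partner for the carbon of the nitrone, which the forecaster mistook for the nucleophilic end; in a nitrone that end is the oxygen. The forecaster expected the main interaction to run between C1 and the alkene. It reasoned that C1-C9 would be the more advanced of the two new bonds. O6-C2 should trail it and stay the longer one. The forecaster pictured a strongly activated and strongly exothermic addition. From such an addition one would expect an early transition state, with both new bonds still long and an easy climb from the complex.

Let us leave all of that on the left of the board and ask the calculation, taking the geometry one bond at a time. What we have is the exo transition state, and its reacting atoms form a ring of five atoms. We begin with the carbon-carbon contact. The optimised structure has a C1-C9 distance of 2.04 Å at the transition state. The forecast of 2.20 Å for C1-C9 proved 0.16 Å too long. The carbon-oxygen contact is the other one on the board, with an O6-C2 distance of 2.07 Å in the calculation. The forecast of 2.38 Å for O6-C2 proved 0.31 Å too long. For scale, we write beside them a C1-C9 distance of 1.55 Å at the product end of the path and an O6-C2 distance of 1.43 Å.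

Between those ends of the path we want one plain fact. Along the path the bonds change in one stage.

Now we want a measure of how each bond stands at the saddle point. By bond order is meant the Wiberg bond order in the IAO basis, by charge the IAO charge, at B3LYP-D3(BJ)/def2-SVP. The two new bonds carry a bond order of 0.48 for C1-C9 at the transition state and a bond order of 0.39 for O6-C2. The bonds already drawn in the partners carry a bond order of 1.30 for C1-N8, a bond order of 1.31 for C9-C2 and a bond order of 1.23 for N8-O6. C1-C9 stands at 51% of its change in bond order, and O6-C2 stands at 40% of its change in bond order. Written as one figure, the two forming bonds have made 45% of their change in bond order on average. That brings us to the position of the transition state on the path. The blind forecast that the transition state would be early does not hold: the transition state is central.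

The charges on the atoms of the new bonds come next, each beside its value in the reactants. On the dipole, O6 goes from -0.53 e on O6 at the reactant end of the path to -0.38 e on O6 at the transition state. At C1 we have -0.24 e on C1 at the reactant end of the path, then -0.16 e on C1 at the transition state. On the alkene, C9 carries -0.15 e on C9 at the reactant end of the path, then -0.19 e on C9 at the transition state. C2 has -0.11 e on C2 at the reactant end of the path, then -0.11 e on C2 at the transition state.

Energies remain, and we fix the convention for them here. Unless something else is named, barriers are counted from the complex of the two partners and given in electronic energy, in the gas phase, at PBE0-D3(BJ)/def2-TZVP//B3LYP-D3(BJ)/def2-SVP. Let us begin with the frontier orbitals of each partner. Partner A has the HOMO of partner A at -6.1 eV at B3LYP-D3(BJ)/def2-SVP and the LUMO of partner A at -0.7 eV at B3LYP-D3(BJ)/def2-SVP. Partner B has the HOMO of partner B at -8.5 eV at B3LYP-D3(BJ)/def2-SVP and the LUMO of partner B at -3.2 eV at B3LYP-D3(BJ)/def2-SVP. The gap from the HOMO of partner A to the LUMO of partner B at B3LYP-D3(BJ)/def2-SVP, 3.0 eV, is smaller than the gap from the HOMO of partner B to the LUMO of partner A at B3LYP-D3(BJ)/def2-SVP, 7.8 eV.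

Let us write the cost of reshaping each partner on one side of the board. The electronic distortion energy of partner A at B3LYP-D3(BJ)/def2-SVP in the gas phase, 16.2 kcal/mol, is larger than that of partner B, 13.2 kcal/mol. On the other side goes an electronic interaction energy of -25.5 kcal/mol between the two distorted partners at the transition state at B3LYP-D3(BJ)/def2-SVP in the gas phase. The 16.2 kcal/mol of electronic energy to distort partner A, the 13.2 kcal/mol of electronic energy to distort partner B and the electronic interaction energy of -25.5 kcal/mol between them add up to the barrier of 3.9 kcal/mol in electronic energy above the separated molecules at B3LYP-D3(BJ)/def2-SVP in the gas phase.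

For the step as a whole we write down a reaction energy that comes to -17.6 kcal/mol in electronic energy between the minima at the two ends of the path at PBE0-D3(BJ)/def2-TZVP//B3LYP-D3(BJ)/def2-SVP in the gas phase. One line remains on the board, and the calculation fills it with a barrier that comes to 11.9 kcal/mol in electronic energy above the complex of the two partners at PBE0-D3(BJ)/def2-TZVP//B3LYP-D3(BJ)/def2-SVP in the gas phase. The blind forecast of 10.0 kcal/mol for the barrier in electronic energy above the complex of the two partners at PBE0-D3(BJ)/def2-TZVP//B3LYP-D3(BJ)/def2-SVP in the gas phase proved 1.9 kcal/mol too low, which counts as a hit.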